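Notes to self on this step: `C/[N+:4]([CH2-:1])=[CH:9]/C.CS[C:8]#[C:2]C>>CS[C:8]1=[C:2](C)[C@H:9](C)[N:4](C)[CH2:1]1`.

The forecaster reasoned at the sight of these structures that an ylide with no stabilizing acceptor should have a high occupied frontier orbital and should be a very reactive dipole. The step drawn here, read from left to right, is a 1,3-dipolar cycloaddition of an azomethine ylide to an alkyne. Partner A is `[CH2-:1]/[N+:4](C)=[CH:9]\C`, which bears C1, N4 and C9, and partner B is `C[C:2]#[C:8]SC`, which bears C2 and C8.

Reading the drawing: N4 has the formal positive charge and bears a methyl group. Its neighbours are C1, a methylene end with the formal negative charge, and C9, which bears a methyl group and is drawn double-bonded to N4. In the alkyne, C8 bears the methylthio group and C2 bears a methyl group. Two bonds form, C9-C2 and C1-C8, and a five-membered ring closes. C9-N4 drops to a single bond, and C2-C8 is drawn as a double bond in the ring of the product.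

The forecaster thought the methylthio group on C8 would make the alkyne electron-rich and a mediocre partner for such a dipole. It still expected a low intrinsic barrier for closing the ring. It then guessed a figure for the barrier above the complex of the two partners.

On the new bonds the forecaster reasoned that C1 should carry the larger share of the carbanionic character. It expected the sulfur on C8 to accept the developing bonding interaction. It reasoned that the methyl groups on C2 and C9 would get in each other's way at that end. So C1-C8 should be the shorter forming distance, and C9-C2 should be the longer one and still clearly beyond a formed bond. It guessed a value for each.

The forecaster concluded that a low barrier and a strongly exothermic closure should mean an early transition state with both forming bonds long.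

Now the calculation, energies to begin with. Unless something else is named, an energy here is an electronic energy at ωB97M-V/def2-TZVP on geometries from B3LYP-D3(BJ)/def2-SVP in the gas phase and a barrier is counted from the complex of the two partners. The transition state carries a single imaginary frequency of 269i cm-1, and along the path the bonds change in one stage. The calculation gives a barrier of 5.5 kcal/mol at ωB97M-V/def2-TZVP//B3LYP-D3(BJ)/def2-SVP in the gas phase, in electronic energy, above the complex of the two partners. The blind forecast of 11.0 kcal/mol for the barrier in electronic energy above the complex of the two partners at ωB97M-V/def2-TZVP//B3LYP-D3(BJ)/def2-SVP in the gas phase turned out 5.5 kcal/mol too high. Beyond the transition state the path runs on to the product, with a -80.0 kcal/mol reaction energy at ωB97M-V/def2-TZVP//B3LYP-D3(BJ)/def2-SVP in the gas phase, in electronic energy, between the minima at the two ends of the path.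

What goes into the climb? Both molecules have to change shape to reach the transition state. The electronic distortion energy of partner B at B3LYP-D3(BJ)/def2-SVP in the gas phase, 7.7 kcal/mol, is larger than that of partner A, 6.1 kcal/mol. Between the distorted partners the calculation has an electronic interaction energy of -16.6 kcal/mol between the two distorted partners at the transition state at B3LYP-D3(BJ)/def2-SVP in the gas phase.

Next the geometry of the two forming bonds. The optimised transition state has C9-C2 measuring 2.43 Å at the transition state. The forecast of 2.45 Å for C9-C2 turned out 0.02 Å too long, which counts as a hit. At the other end of the forming ring the same structure has C1-C8 measuring 2.56 Å. Concerning that second distance, the forecast of 2.22 Å for C1-C8 turned out 0.34 Å too short. For scale, the product has C9-C2 measuring 1.52 Å at the product end of the path and C1-C8 measuring 1.51 Å.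

How far has the electronic change come by then? Charges are IAO charges and bond orders are Wiberg bond orders in the IAO basis, at B3LYP-D3(BJ)/def2-SVP. Charge has moved between the molecules: partner A has given up 0.18 e of charge at the transition state, and partner B has taken up 0.18 e of charge at the transition state. The bonds present from the start show a bond order of 1.32 for C9-N4 at the transition state, a bond order of 1.34 for C1-N4 and a bond order of 2.48 for C2-C8. The new ones stand at a bond order of 0.22 for C9-C2 and a bond order of 0.19 for C1-C8. The two forming bonds have made 19% of their change in bond order on average, with a synchronicity of 0.92 at the transition state. C9-C2 and C1-C8 are about equally far along at the transition state. On the position of the transition state along the path, the blind forecast that the transition state would be early holds: the transition state is early.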